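`COC(=O)C1(C(=O)OC)CC[C:1](=[O+:2][O-:6])CC1`

For the bonds to be made and broken, look at C1, O2 and O6 in `COC(=O)C1(C(=O)OC)CC[C:1](=[O+:2][O-:6])CC1>>COC(=O)C1(C(=O)OC)CC[C:1]2(CC1)[O:2][O:6]2`. As drawn, from left to right, this step is a closure of a carbonyl oxide to a dioxirane. C1-O6 is the one new bond, and C1-O2 drops to a single bond. On the left stands a carbonyl oxide built on a six-membered carbon ring. Its reactive end is a chain of three atoms: C1 carries a double bond to O2, and O2 is bonded to the terminal O6. The drawing puts a formal positive charge on O2 and a formal negative charge on O6, and the molecule as a whole is neutral. The other two neighbours of C1 are methylene groups. Each of these leads through a further methylene group to one ring carbon, and that carbon bears two methyl ester groups. On the right stands the dioxirane, drawn with no formal charges. It has a three-membered ring of one carbon and two oxygens. That ring shares its one carbon with the six-membered carbon ring, which makes the product a spiro compound. C1 has three neighbours on the left and four on the right: O2, O6 and the two methylene carbons. O6 has one neighbour on the left and two on the right, C1 and O2. O2 is bonded to C1 and O6 on both sides, by a double bond to C1 on the left and a single bond on the right.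

Reaction energies are differences between the reactant and the product, each at its lowest located minimum; one set of geometries, optimised at B3LYP-D3(BJ)/def2-SVP, serves both levels; the energies are electronic, in the gas phase. The reaction energy of this step is -21.0 kcal/mol at B3LYP-D3(BJ)/def2-SVP, -18.8 kcal/mol at B3LYP-D3(BJ)/def2-TZVP, a shift of +2.2 kcal/mol. In this class, with 32 steps counted, the shift has its median at +2.0 kcal/mol; +1.1 kcal/mol to +2.6 kcal/mol holds eight of ten; this step is among those counted and lies inside that span. For a further step of this class, add 2.0 kcal/mol to its reaction energy at B3LYP-D3(BJ)/def2-SVP to estimate the one at B3LYP-D3(BJ)/def2-TZVP, with a margin of 0.9 kcal/mol, that span's farthest reach from its median; the margin tells how well the one level can stand in for the other in this class, not how accurate either is. Worked on this step, -21.0 kcal/mol plus 2.0 kcal/mol makes -19.0 kcal/mol; the calculation at B3LYP-D3(BJ)/def2-TZVP has -18.8 kcal/mol, a gap of 0.2 kcal/mol, inside the margin; the rule aside, 2.2 kcal/mol separates the value at B3LYP-D3(BJ)/def2-SVP from the value at B3LYP-D3(BJ)/def2-TZVP.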